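What is the path of the step `C[C:9]1(C)[CH:4]=[CH:8][CH:6]=[C:2](C(F)F)[S:3]1>>C[C:9](C)=[CH:4]/[CH:8]=[CH:6]\[C:2](C(F)F)=[S:3]`, and how high is its barrier?

Two methyl groups sit on C9, the saturated ring carbon, which is bonded to S3 and to C4. A difluoromethyl group sits on C2, the ring carbon on the other side of S3, and C6 and C8 link C2 to C4. Drawn in the ring are the double bonds C4-C8 and C6-C2; drawn in the open chain are the double bonds C9-C4, C8-C6 and S3-C2. S3-C9 is the bond that breaks. As drawn, from left to right, this step is a six-electron ring opening of a 2H-thiopyran, in which the bond from sulfur to the saturated ring carbon breaks, to an open-chain thiocarbonyl compound with a cis middle double bond.

From the structures the forecaster reasoned that nothing pointed to stepwise radical or ionic cleavage. It expected one concerted transition state on a smooth path with a single stage. The forecaster pictured S3-C9 partly broken and the conjugation partly developed at that transition state, and it expected the transition state to be central. The forecaster argued that the carbon-sulfur single bond should be cheap to stretch. It argued that the new carbon-sulfur double bond would be weak and would repay that stretch incompletely, and it expected the barrier to come from that balance.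

For the climb along the path, energies are given in electronic energy at B3LYP-D3(BJ)/def2-SVP in the gas phase and a barrier is counted from the minimum at the reactant end of the path, unless something else is named. By bond order is meant the Wiberg bond order in the IAO basis. The bond to look at is S3-C9. At 4% of the stretch of the path in which the bonds change, the electronic energy at B3LYP-D3(BJ)/def2-SVP in the gas phase is 6.8 kcal/mol above the minimum at the reactant end of the path, with S3-C9 at 2.00 Å (bond order 0.89).

At what point of the stretch is S3-C9 midway? S3-C9 is half changed at 53% of the stretch of the path in which the bonds change.

Where does the transition state lie? The transition state lies at 70% of that stretch. S3 and C9 are again the atoms to read there. At 70% of the stretch of the path in which the bonds change, the electronic energy at B3LYP-D3(BJ)/def2-SVP in the gas phase is 23.0 kcal/mol above the minimum at the reactant end of the path, with S3-C9 at 2.64 Å (bond order 0.28).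

At 70% of that stretch the path is not yet at its end: the energy there lies 6.4 kcal/mol above the minimum at the product end of the path. The whole step carries a 16.6 kcal/mol reaction energy between the minima at the two ends of the path, in electronic energy at B3LYP-D3(BJ)/def2-SVP in the gas phase.

How high is the barrier? With the energies of the second level, the step shows a 31.2 kcal/mol barrier above the minimum at the reactant end of the path, in electronic energy at ωB97M-V/def2-TZVP//B3LYP-D3(BJ)/def2-SVP in the gas phase. The level of the geometries shows a 23.0 kcal/mol barrier above the minimum at the reactant end of the path, in electronic energy at B3LYP-D3(BJ)/def2-SVP in the gas phase. The blind forecast of 27.0 kcal/mol for the barrier in electronic energy above the minimum at the reactant end of the path at B3LYP-D3(BJ)/def2-SVP in the gas phase proved 4.0 kcal/mol too high. On the position of the transition state, the blind forecast that the transition state would be central does not hold: judged by how far the bond change has come at the transition state, 74% (under 40% early, over 60% late), the transition state is late; the per cent of the stretch says where it lies on the way, which is another measure. The blind forecast that the path would run in one stage holds: the path has a single stage.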